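Bonds to make in `C[C:6]#[N+:5][CH2-:4].CC(C)[C:1]#[C:8]C>>CC(C)[C:1]1=[C:8](C)[C:6](C)=[N:5][CH2:4]1`: C6-C8 and C4-C1, and no bond breaks outright. The step drawn here, read from left to right, is a 1,3-dipolar cycloaddition of a nitrile ylide to an alkyne. The nitrile ylide `[CH2-:4][N+:5]#[C:6]C` has its reacting atoms in the order C6, N5, C4: C6 carries a methyl group and is triple-bonded to N5, N5 bears the formal positive charge and is singly bonded to C4, and C4 is a methylene end with the formal negative charge. The alkyne `C[C:8]#[C:1]C(C)C` is neutral, and each carbon of its triple bond C8-C1 carries one group: a methyl group on C8, an isopropyl group on C1. The product `C[C:6]1=[N:5][CH2:4][C:1](C(C)C)=[C:8]1C` is a neutral molecule with one ring of five atoms, four carbons and one nitrogen. In it, C4 is a ring methylene between N5 and C1, and C6, with its methyl group, is joined to C8. C8-C1, triple in the alkyne, is a double bond in the product. The triple bond at N5 is now a double bond to C6, and both formal charges are gone. The comparison is of electronic energies in the gas phase; a reaction energy is the difference between the separate, relaxed molecules of the two sides; one set of geometries, optimised at B3LYP-D3(BJ)/def2-SVP, serves both levels. This step's reaction energy is -90.8 kcal/mol at B3LYP-D3(BJ)/def2-SVP and -94.6 kcal/mol at ωB97M-V/def2-TZVP, a shift of -3.8 kcal/mol. Within the class, over 296 counted steps, the same change of level shifts the reaction energy by -2.9 kcal/mol in the median, by -4.5 kcal/mol to -2.2 kcal/mol in eight of ten; this step, one of those counted, lies inside that span. For a further step in this class, the reaction energy at ωB97M-V/def2-TZVP is estimated as the one at B3LYP-D3(BJ)/def2-SVP less 2.9 kcal/mol, give or take 1.6 kcal/mol, that span's farthest reach from its median; such a margin covers the move from one level to the other and says nothing of the error left at the second. For this step the rule yields -90.8 kcal/mol less 2.9 kcal/mol, that is -93.7 kcal/mol; the value computed at ωB97M-V/def2-TZVP is -94.6 kcal/mol; 0.9 kcal/mol apart, inside the margin.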